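In the reaction `Clc1cccc(/[N:3]=[CH:9]/[O:1][c:5]2ccccc2)c1>>Clc1cccc([N:3]([CH:9]=[O:1])[c:5]2ccccc2)c1`, three groups stand on the reacting atoms: a chlorophenyl ring on N3, a phenyl ring on O1 and a single hydrogen on C9. As drawn, from left to right, this step is a Chapman rearrangement. The reactant is an aryl formimidate, and the product is a formamide with two aryl groups on nitrogen; the two molecules are isomers, built from the same atoms. In the reactant, C9 lies between the two heteroatoms, with a double bond to N3 and a single bond to O1. O1 joins C9 to C5, a carbon of the phenyl ring that bears no hydrogen. The chlorine stands meta to the ring carbon bonded to N3, and the phenyl ring carries no substituent beyond O1. N3 has two neighbours as drawn, C9 and that ring carbon. The phenyl ring changes its point of attachment: C5-O1 breaks and C5-N3 forms, so the ring passes from oxygen to nitrogen with C5 as its attachment carbon throughout. In the same step, O1-C9 rises to a double bond and C9-N3 drops to a single bond. C9 stays bonded to both N3 and O1 and keeps its hydrogen. The chlorophenyl ring stays on N3, and its chlorine stays on its ring carbon. New in the product are the bond from N3 to C5 and the carbonyl group of C9 and O1: N3 now bears three carbon groups, the chlorophenyl ring, the phenyl ring and the formyl carbon C9, and O1 now bears C9 alone. On geometries from B3LYP-D3(BJ)/def2-SVP throughout: electronic energies in the gas phase, with barriers from the reactant at its lowest located minimum. This step's barrier is 46.6 kcal/mol at B3LYP/def2-SVP and 44.9 kcal/mol at B3LYP-D3(BJ)/def2-SVP: it moves by -1.7 kcal/mol. The class's own record, 102 steps computed alike: a median move of -0.3 kcal/mol, eight of ten from -1.2 kcal/mol to +0.2 kcal/mol: this step lies under the lower end of that span. The class's median move, -0.3 kcal/mol, is small: what counts on a next step of this class computed alike is the allowance: the barrier at B3LYP/def2-SVP with the median added came within 0.9 kcal/mol of the barrier at B3LYP-D3(BJ)/def2-SVP in eight of ten or more of these steps. For this step the sum is 46.3 kcal/mol and the barrier at B3LYP-D3(BJ)/def2-SVP 44.9 kcal/mol: 1.4 kcal/mol apart, outside the allowance.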